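The bonds to be made and broken are named here by the atom labels of the drawn reaction: `Clc1cccc([C:6](=[CH2:5])[N-:7][N+:8]#[C:2]c2ccccc2)c1>>Clc1cccc([C:6]2=[N:7][N:8]=[C:2](c3ccccc3)[CH2:5]2)c1`. As drawn, from left to right, this step is a 1,5-electrocyclisation of an N-vinyl nitrile imine. One bond forms, C2-C5, and no bond breaks; three other bonds change their order. The reactant is an open chain of five heavy atoms, running C5, C6, N7, N8, C2, with two aryl groups attached to it. C5 is the methylene end of the chain, carrying two hydrogens and joined by a double bond to C6. C6 holds no hydrogen; it bears a phenyl ring with a chlorine in the meta position and is joined by a single bond to N7. N7 carries a formal negative charge and N8 a formal positive charge, so the molecule as a whole is neutral. The two nitrogens are linked by a single bond, and N8 is joined by a triple bond to C2. C2, the other end of the chain, bears an unsubstituted phenyl ring. The two ends of the chain are C5 and C2, so the new bond C2-C5 closes a ring. In the same step, C6-C5 drops to a single bond, N7-C6 rises to a double bond, and C2-N8 drops to a double bond. N7-N8 remains a single bond, and no hydrogen changes its atom. The product is an uncharged five-membered ring: C5 is now a ring methylene flanked by C2 and C6, and each nitrogen has two neighbours in the ring. Both aryl rings are drawn unchanged.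

Both barriers count from the reactant at its lowest located minimum, at B3LYP-D3(BJ)/def2-SVP in the gas phase, with geometries and harmonic frequencies of that level; in this class one molecule passes through the saddle point. Vibrations keep half a quantum each even at absolute zero: the zero-point energy; its change on the way to the saddle point goes into the barrier. This reaction's barrier: 16.2 kcal/mol in electronic energy, 15.6 kcal/mol with zero-point energy; the correction is -0.6 kcal/mol. In the 99 reactions counted for this class the median correction is -0.7 kcal/mol, four in five from -0.8 kcal/mol to -0.5 kcal/mol. For a further reaction of the class: its electronic barrier less 0.7 kcal/mol, margin 0.2 kcal/mol: enough in at least four of five counted reactions. Here: 15.5 kcal/mol with the median correction, 15.6 kcal/mol by the calculation: 0.1 kcal/mol apart, inside the margin.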